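How far along its path does the saddle point of this carbon dioxide loss lie, and does the step go with others of its kind?

Let us begin with the bonds that have to be made and broken, and for those we need the drawing with its atom labels: `C[C@H:8]1[CH:3]=[C:5](c2ccccc2)[CH2:2][O:7][C:1]1=O>>C/[CH:8]=[CH:3]\[C:5](c1ccccc1)=[CH2:2].O=[C:1]=[O:7]`.

The step drawn here, read from left to right, is a retro-hetero-Diels-Alder loss of carbon dioxide from a 3,6-dihydro-2-pyranone to a diene.

Go through the list of bonds slowly. Two bonds break: C8-C1 and C2-O7. Now look for a pair of labelled atoms that stand apart on the left of the arrow and are joined on the right. There is no such pair, and no bond forms between atoms that were unconnected. The four other changes are changes of order between atoms already joined. C8-C3 rises to a double bond. C5-C2 rises to a double bond. O7-C1 rises to a double bond. C3-C5 drops to a single bond.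

Now the molecules, one at a time. The reactant `C[C@H:8]1[CH:3]=[C:5](c2ccccc2)[CH2:2][O:7][C:1]1=O` is a dihydropyranone, and its ring has six atoms: C1, C8, C3, C5, C2 and O7. Walk round that ring with me. C1 is the carbonyl carbon: it carries a doubly bonded oxygen and is joined to O7 and to C8. C8 carries one hydrogen and a methyl group, and it is the one stereocentre of the molecule as drawn. C3 carries one hydrogen and is doubly bonded to C5. C5 carries the phenyl group. C2 is a methylene carbon between C5 and O7, and O7 closes the ring back to C1.

The two breaking bonds start from neighbouring ring atoms, C1 and O7. Break both and the ring opens into two molecules. C1 departs with O7 and the carbonyl oxygen as carbon dioxide, `O=C=O`. The four carbons C8, C3, C5 and C2 stay joined as a chain, in that order, and make up the diene `[CH2:2]=[C:5](/[CH:3]=[CH:8]\C)c1ccccc1`. In the diene the methyl group stands on C8, C3 keeps its hydrogen, the phenyl group stands on C5, and C2 is the methylene end. C8 is now a carbon of a double bond and no stereocentre.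

Energies are electronic, at B3LYP-D3(BJ)/def2-SVP in the gas phase, counted from the minimum at the reactant end of the path; how far a bond has come means the share made of its change in Wiberg bond order between the path's two ends.

45.7 kcal/mol is the barrier, -1.5 kcal/mol the reaction energy.

At the saddle point C8-C1 measures 1.81 Å (bond order 0.57) and C2-O7 measures 2.16 Å (bond order 0.29).

On the mean the two breaking bonds have come 54% of their way at the saddle point; the 409 steps of its class computed alike show a median of 53%, eight of ten between 50% and 56%: this step lies inside that span.

Cut in two at their median reaction energy, -0.4 kcal/mol, these steps stand so: the half with the lower reaction energies has its saddle points at a median of 53%, the other half at 54%: within a point of each other: in this class the two halves do not part; this step is of the half with the lower reaction energies.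

Three classes computed alike, in the order of their median reaction energies, each with that median and with the median of how far the bonds have come at its saddle points: a 1,3-dipolar cycloaddition of a nitrile sulfide to an alkyne, 205 steps: -75.4 kcal/mol, 18%; a 6 pi electrocyclic ring closure, 174 steps: -22.7 kcal/mol, 40%; this step's class, 409 steps: -0.4 kcal/mol, 53%.

Of every 100 steps of this step's class 0 have the bond in C8-C1's place further along at the saddle point, 100 the one in C2-O7's place, and in 0 the two are level or no call can be made; in this step C2-O7 is the further along.

A next step of this step's class has 3 points to allow for around the class's median: eight of ten or more of its steps keep within that.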